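I start at the reactant end, with both partners still whole. One is the alkoxide `CC(C)(C)[O-:4]`. Its oxygen, O4, carries the formal negative charge and sits on a carbon with three methyl groups. The other is `[Br:5][CH2:6]C1CC1`. Here a methylene carbon, C6, holds the bromine Br5 and is joined to a three-membered ring.

I write the whole change down to keep the labels straight: `CC(C)(C)[O-:4].C1CC1[CH2:6][Br:5]>>CC(C)(C)[O:4][CH2:6]C1CC1.[Br-:5]`. Two bonds matter. O4-C6 forms. C6-Br5 breaks. The ring appears unchanged on both sides of the arrow, and so do the methyl groups. The products are the ether `CC(C)(C)[O:4][CH2:6]C1CC1` and the free anion `[Br-:5]`. The charge drawn on O4 at the start is drawn on Br5 at the end.

Now my questions. How are the two changing bonds at the start of the stretch in which they change? Where on that stretch does the transition state lie? How high is the barrier? How many stages does the change take? And what do the two bonds look like at the product end?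

I need conventions in place. For the energies: what follows is electronic energy at B3LYP-D3(BJ)/ma-def2-SVP (with p functions on hydrogen) in a conductor-like polarizable continuum model of acetonitrile wherever nothing else is named, with each barrier counted from the complex of the two partners; the geometries were optimised in that medium too. For the bonds: bond orders are Wiberg bond orders in the IAO basis and charges are IAO charges.

I go to the start of the stretch. I look at C6 there, and at its distances to O4 and to Br5. In the calculation, 2% into the stretch of the path in which the bonds change, the electronic energy at B3LYP-D3(BJ)/ma-def2-SVP (with p functions on hydrogen) in a conductor-like polarizable continuum model of acetonitrile stands at 6.3 kcal/mol above the complex of the two partners; O4-C6 is 2.76 Å long (bond order 0.06), C6-Br5 is 2.11 Å long (0.82).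

Next I want the top of the path. Where on the stretch is it? As computed, the transition state lies at 27% of the stretch of the path in which the bonds change. I commit to that position and ask how it is to be judged. By the bond changes themselves, judged by how far the bond changes have come, the transition state is early.

Now the height. The path's own top gives a barrier in electronic energy above the complex of the two partners at B3LYP-D3(BJ)/ma-def2-SVP (with p functions on hydrogen) in a conductor-like polarizable continuum model of acetonitrile that comes to 8.5 kcal/mol. A second level on the same geometries yields a barrier in electronic energy above the complex of the two partners at ωB97M-V/def2-TZVP//B3LYP-D3(BJ)/ma-def2-SVP (with p functions on hydrogen) in a conductor-like polarizable continuum model of acetonitrile that comes to 11.3 kcal/mol.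

Then the shape of the change. Is there a pause anywhere on the way? The optimised path says that along the path the bonds change in one stage. For each bond I also note its midpoint. On the forming side, O4-C6 is half changed at 56% of the stretch of the path in which the bonds change. On the breaking side, C6-Br5 is half changed at 35% of that stretch. I add nothing to these two statements.

What remains is the product end. I look once more at C6, now with O4 as its partner in the drawn ether, and at Br5 as the drawn anion. I check both distances, both bond orders, and the energy there. At that end of the computed path, 96% into the stretch of the path in which the bonds change, the electronic energy at B3LYP-D3(BJ)/ma-def2-SVP (with p functions on hydrogen) in a conductor-like polarizable continuum model of acetonitrile stands at 28.8 kcal/mol below the complex of the two partners; O4-C6 is 1.59 Å long (bond order 0.86), C6-Br5 is 3.04 Å long (0.03).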